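Bonds to break in `N#C[C:1]1(C#N)[CH:7]=[CH:10][CH:2]=[CH:4][CH2:3][S:8]1(=O)=O>>N#C[C:1](C#N)=[CH:7]/[CH:10]=[CH:2]\[CH:4]=[CH2:3].O=[S:8]=O`: C1-S8 and C3-S8, two of them, and no atoms that stand apart in the reactant get joined. As drawn, from left to right, this step is a cheletropic loss of sulfur dioxide from a 2,7-dihydrothiepine 1,1-dioxide to a hexa-1,3,5-triene whose middle double bond is cis along the chain. The reactant is a seven-membered ring with S8 as its one sulfur atom. S8 carries two oxo oxygens and stands between C1 and C3. C1 is a quaternary carbon: it bears two cyano groups, and its ring neighbours are S8 and C7. C3 is a methylene carbon with two hydrogens, bonded to S8 and C4. Between them runs the carbon chain C7, C10, C2, C4, drawn with double bonds C7-C10 and C2-C4 and a single bond C10-C2. Note to self: the ring opens on both sides of S8, and S8 leaves with its two oxygens as sulfur dioxide. New in the open chain: C1-C7, C10-C2 and C4-C3 each rise to a double bond, and C7-C10 and C2-C4 each drop to a single bond. C1 now bears its cyano groups at one chain end, and C3 is the methylene end. In this class one molecule passes through the saddle point; its barriers here are measured from the reactant at its lowest located minimum, at B3LYP-D3(BJ)/def2-SVP, gas phase, on that level's own geometries and harmonic frequencies. The zero-point energy is the vibrational energy left at absolute zero; the saddle point's share less the starting point's is added to the electronic barrier. For this step the calculation gives 8.9 kcal/mol in electronic energy and 7.0 kcal/mol with zero-point energy: its correction is -1.9 kcal/mol. 109 steps counted for the class: a median correction of -2.7 kcal/mol, four in five between -3.0 kcal/mol and -2.5 kcal/mol; this step's correction lies over that range. On a further step of the class take 2.7 kcal/mol off the electronic barrier and keep a margin of 0.3 kcal/mol: that held in at least four of five counted steps. The rule's answer for this step is 6.2 kcal/mol, the calculated barrier 7.0 kcal/mol; they part by 0.8 kcal/mol: outside the margin. B3LYP-D3(BJ)/def2-SVP puts this step's electronic barrier too low: on the same geometries ωB97M-V/def2-TZVP gives 24.1 kcal/mol.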